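`C1[c:1]2[n:9][cH:8][cH:5][n:7]2[CH2:3]1`

Two bonds define this rearrangement: C3-C1 forms and C3-N7 breaks. In the reactant `C1[c:1]2[n:9][cH:8][cH:5][n:7]2[CH2:3]1` the methylene carbon C3 is attached to the ring nitrogen N7, and a second methylene group links C3 to C1, which closes a four-membered ring fused to the five-membered ring along the bond between C1 and N7. In the product `C1[C:1]2([N:9]=[CH:8][CH:5]=[N:7]2)[CH2:3]1` the methylene carbon C3 has moved from N7 to the neighbouring carbon C1. C1 then carries both nitrogens, N7 and N9, and both methylene groups, so it is the spiro centre shared by a three-membered and a five-membered ring. As drawn, the product places double bonds between N9 and C8 and between C5 and N7, with a single bond from C8 to C5.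

The whole change is one step, `C1[c:1]2[n:9][cH:8][cH:5][n:7]2[CH2:3]1>>C1[C:1]2([N:9]=[CH:8][CH:5]=[N:7]2)[CH2:3]1`. The saddle point and the minima on both sides of it were optimised at B3LYP-D3(BJ)/def2-SVP in the gas phase, and every other level enters as a single point on those structures. Three questions are open. How high is the barrier for moving C3 from nitrogen to carbon? What do the other levels give for it? And what is the reaction energy between two isomers that differ in the size of the small ring?

A convention has to be fixed before any energy is quoted: barriers are counted from the minimum at the reactant end of the path; unless something else is named they are given in electronic energy, in the gas phase, at B3LYP-D3(BJ)/def2-SVP. For the migration of C3 the calculation gives a barrier of 28.5 kcal/mol in electronic energy above the minimum at the reactant end of the path at B3LYP-D3(BJ)/def2-SVP in the gas phase. Leaving out the dispersion term yields a barrier of 28.9 kcal/mol in electronic energy above the minimum at the reactant end of the path at B3LYP/def2-SVP//B3LYP-D3(BJ)/def2-SVP in the gas phase. The next level returns a barrier of 27.0 kcal/mol in electronic energy above the minimum at the reactant end of the path at M06-2X/def2-TZVP//B3LYP-D3(BJ)/def2-SVP in the gas phase. The remaining single point comes out as a barrier of 27.8 kcal/mol in electronic energy above the minimum at the reactant end of the path at ωB97M-V/def2-TZVP//B3LYP-D3(BJ)/def2-SVP in the gas phase.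

The reaction energies are taken in the same order of levels. Between reactant and spiro product stands a -1.3 kcal/mol reaction energy in electronic energy between the minima at the two ends of the path at B3LYP-D3(BJ)/def2-SVP in the gas phase. Its dispersion-free counterpart is a -1.0 kcal/mol reaction energy in electronic energy between the minima at the two ends of the path at B3LYP/def2-SVP//B3LYP-D3(BJ)/def2-SVP in the gas phase. Then comes a -3.1 kcal/mol reaction energy in electronic energy between the minima at the two ends of the path at M06-2X/def2-TZVP//B3LYP-D3(BJ)/def2-SVP in the gas phase. The series closes with a -2.2 kcal/mol reaction energy in electronic energy between the minima at the two ends of the path at ωB97M-V/def2-TZVP//B3LYP-D3(BJ)/def2-SVP in the gas phase.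

What remains is the set of shifts in the barrier against the level of the geometry. As for dispersion, at B3LYP-D3(BJ)/def2-SVP, in electronic energy, the D3(BJ) dispersion term moves the barrier, counted from the minimum at the reactant end of the path, by 0.4 kcal/mol, which counts as about the same. Going from B3LYP-D3(BJ)/def2-SVP to M06-2X/def2-TZVP//B3LYP-D3(BJ)/def2-SVP, in electronic energy in the gas phase, lowers the barrier, counted from the minimum at the reactant end of the path, by 1.5 kcal/mol. Going from B3LYP-D3(BJ)/def2-SVP to ωB97M-V/def2-TZVP//B3LYP-D3(BJ)/def2-SVP, in electronic energy in the gas phase, moves the barrier, counted from the minimum at the reactant end of the path, by 0.7 kcal/mol, which counts as about the same.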